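`c1ccc([C:8]2=[CH:5][C:7](=[O:1])[C:6](=[O:2])[O:10]2)cc1>>c1ccc([C:8]([CH:5]=[C:7]=[O:1])=[O:10])cc1.[C-:6]#[O+:2]`

`CC(=O)N(C)[C:8]1=[CH:5][C:7](=[O:1])[C:6](=[O:2])[O:10]1>>CC(=O)N(C)[C:8]([CH:5]=[C:7]=[O:1])=[O:10].[C-:6]#[O+:2]`

Read from left to right, both reactions drawn here are of one class: each is a loss of carbon monoxide from a furan-2,3-dione to an alpha-oxoketene.

The single change between the two structures is the group on C8: a phenyl ring, joined through a ring carbon, in the phenyl member, and a nitrogen carrying a methyl and an acetyl in the acetyl(methyl)amino member. Each reactant is a ring of five atoms, four carbons and one oxygen. Going round it: O10, C6 with its carbonyl oxygen O2, C7 with its carbonyl oxygen O1, C5 with the ring's one hydrogen, then C8, double-bonded to C5 and closing back to O10. The bond changes are the same in both reactions. O10-C6 breaks and C6-C7 breaks. No bond forms between separate atoms. That takes C6 and O2 out of the ring as carbon monoxide. In the open chain that remains, O10-C8 rises to a double bond, C5-C8 drops to a single bond and C7-C5 rises to a double bond; in the departing carbon monoxide, C6-O2 rises to a triple bond. Now the position of the group: it stands on C8. C8 is bonded to O10, an end of the breaking bond O10-C6, and lies two bonds from C6. The products are an alpha-oxoketene, one for each member, still carrying the group on C8, and carbon monoxide.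

Both kinds of energy are asked on one set of geometries, optimised at B3LYP-D3(BJ)/def2-SVP, with the harmonic frequencies from there; at 1.0 kcal/mol or less a gap counts as too close to call; either member's barrier starts from the reactant at its lowest located minimum; the barriers are told at B3LYP-D3(BJ)/def2-SVP, in the gas phase, all of them; the zero-point-corrected energy is the electronic energy plus the zero-point energy of the harmonic vibrations.

The phenyl member comes to a barrier of 28.5 kcal/mol in electronic energy, the acetyl(methyl)amino member to one of 23.6 kcal/mol, a gap of 4.9 kcal/mol with the acetyl(methyl)amino member as the lower.

For the phenyl member the barrier in the zero-point-corrected energy is 25.8 kcal/mol, for the acetyl(methyl)amino member it is 21.0 kcal/mol, a gap of 4.8 kcal/mol with the acetyl(methyl)amino member as the lower.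

From electronic energy to the zero-point-corrected energy the phenyl member's barrier moves by -2.7 kcal/mol and the acetyl(methyl)amino member's by -2.6 kcal/mol; the acetyl(methyl)amino member's barrier less the phenyl member's makes a gap of -4.9 kcal/mol before the change and of -4.8 kcal/mol after, a move of 0.1 kcal/mol.

Among 345 counted pairs that 238 reactions of the class form, the sizes of the moves have these medians: 2.8 kcal/mol for a barrier, 0.1 kcal/mol for a gap; for eight of ten gaps the move is 0.2 kcal/mol or less; counted over the 196 pairs whose gap is called in electronic energy: the same order in the zero-point-corrected energy in 191, the other order in none, too close to call in 5; the count holds this pair too.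

Where a further pair of the class comes in, the estimate of the gap in the zero-point-corrected energy is the gap in electronic energy, to within 0.2 kcal/mol in eight cases of ten; a single barrier is another matter: its median move, 2.8 kcal/mol, is at least twice the gap's, 0.1 kcal/mol; what is counted is how the change of the kind of energy carries through a pair, not the error of the harmonic treatment.

With 0.1 kcal/mol, the move of this pair's gap lies within the 0.2 kcal/mol that eight of ten keep; and the order stands: the lower barrier is the acetyl(methyl)amino member's in electronic energy and in the zero-point-corrected energy.

How often such an estimate holds was counted on some computed cases of the class; for further cases it may hold less often.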